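`[CH:1]#[N+:2][O-:9].CN(C)[C:8]#[N:3]`

How does this step build its ring, and what correction separates the reaction energies of its two sides?

Start with the ring of five atoms in which the bonds change: C1, N2, O9, C8 and N3. The step as drawn is `[CH:1]#[N+:2][O-:9].CN(C)[C:8]#[N:3]>>CN(C)[c:8]1[o:9][n:2][cH:1][n:3]1`. As drawn, from left to right, this step is a 1,3-dipolar cycloaddition of a nitrile oxide to a cyano group.

On the left stand two molecules. The nitrile oxide `[CH:1]#[N+:2][O-:9]` has its hydrogen on C1 and two formal charges: positive on N2, negative on O9. The partner `CN(C)[C:8]#[N:3]` is dimethylcyanamide, with its cyano group made of C8 and N3 and the dimethylamino group on C8. On the right stands one molecule, the oxadiazole `CN(C)[c:8]1[n:3][cH:1][n:2][o:9]1`, which is drawn with no formal charges. Two bonds are new on that side: C1-N3 joins the carbon of the nitrile oxide to the nitrogen of the cyano group, and O9-C8 joins the oxygen of the nitrile oxide to the cyano carbon. No bond breaks as drawn. C1-N2 and N3-C8 are triple on the left and double in the ring as drawn.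

Both reaction energies are differences between the separate, relaxed molecules of the two sides, product side less reactant side; in this class two molecules become one; everything here is at B3LYP-D3(BJ)/def2-SVP in the gas phase, the geometries and harmonic frequencies too; free energies are for ideal gases at 298.15 K, each species at 1 atm. The electronic reaction energy of this step, -64.6 kcal/mol, becomes -47.6 kcal/mol in free energy: the correction amounts to +17.0 kcal/mol. +13.3 kcal/mol is the entropy term by itself: two freely moving molecules have become one, which trades translation and rotation for vibration; beside the entropy term stands +3.7 kcal/mol of zero-point energy and thermal enthalpy. For the 22,021 computed steps of whatever class in which two molecules become one, the largest with 28 non-hydrogen atoms, the corrections have their median at +18.1 kcal/mol; +16.1 kcal/mol to +19.7 kcal/mol holds four in five; where no class is known, add 18.1 kcal/mol to the electronic reaction energy and keep a margin of 2.0 kcal/mol. That margin comes from the classes counted, most of them cycloadditions, and does not hold for every class: many steps that join two molecules add only about 15 kcal/mol. In this class by itself 66 steps are counted: a median correction of +17.4 kcal/mol, with four in five from +16.2 kcal/mol to +18.4 kcal/mol; the step told here stands inside that range. For a further step of the class: add 17.4 kcal/mol to its electronic reaction energy to obtain the one in free energy; margin 1.2 kcal/mol, as far as that range reaches from the median; it is the correction's spread that the margin measures: how accurate the reaction energy is at this level is another matter. Here the rule by the count of molecules yields -46.5 kcal/mol and the calculation -47.6 kcal/mol: a gap of 1.1 kcal/mol, inside that rule's margin of 2.0 kcal/mol. The class's rule, worked likewise: -64.6 kcal/mol plus 17.4 kcal/mol gives -47.2 kcal/mol, 0.4 kcal/mol from the computed -47.6 kcal/mol, inside the class's margin of 1.2 kcal/mol; on this step the class's rule is the closer of the two.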